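`COC(=O)c1ccc(/[CH:3]=[CH:1]/[CH2:4][O:5][CH:7]=[CH2:9])cc1`

A benzene ring sits directly on C3 of `COC(=O)c1ccc(/[CH:3]=[CH:1]/[CH2:4][O:5][CH:7]=[CH2:9])cc1`, and opposite C3 across that ring stands a methyl ester group. C3 carries one hydrogen and is joined by a trans double bond to C1, which also carries one hydrogen. C1 is bonded to the methylene carbon C4, and C4 is bonded to the ether oxygen O5. On the other side of O5 stands a vinyl group: C7 carries one hydrogen and is doubly bonded to the methylene end C9. The reacting atoms therefore run as an open chain of six, C3, C1, C4, O5, C7 and C9, with a carbon-carbon double bond at each end and the oxygen in the interior. The benzene ring at C3 is the only group attached to this chain; C1, C4, C7 and C9 bear hydrogens alone. In this step C9-C3 forms and O5-C4 breaks. C7-O5 rises to a double bond and C4-C1 rises to a double bond, while C9-C7 drops to a single bond and C1-C3 drops to a single bond. At the transition state the reacting atoms form a ring of six atoms, in a chair shape. The product is `COC(=O)c1ccc([C@H:3]([CH2:9][CH:7]=[O:5])[CH:1]=[CH2:4])cc1`, an aldehyde. O5 is now the carbonyl oxygen on C7, which keeps its one hydrogen, and C9 is a methylene group linking C7 to C3. C1 and C4 make up a new vinyl group, attached to C3 through C1, with C4 as its methylene end. C3 is now a saturated stereocentre bearing four different groups: its hydrogen, the benzene ring, the vinyl group and the methylene carbon C9 of the aldehyde arm. The benzene ring stays on C3, and the methyl ester group stays opposite it, with none of its bonds changed.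

A card of this reaction's class is counted over 55 reactions that we have computed ourselves, each with a path that joins its two ends; each is, as drawn, a Claisen-type [3,3]-sigmatropic rearrangement of an allyl vinyl or allyl aryl ether, sulfide or amine; all of them are computed here along the path that passes through a chair-shaped saddle point, start from a 6-substituted allyl vinyl ether, and vary in the (E) group on the end carbon of the allyl part. Energies are electronic energies at ωB97M-V/def2-TZVP//B3LYP-D3(BJ)/def2-SVP in the gas phase; a barrier counts from the minimum at the reactant end of the path. From 31.0 kcal/mol to 32.4 kcal/mol run the middle eight tenths of the card's barriers; the median of all is 31.7 kcal/mol. The card's test on itself: each member is left out in turn and given the median of the others; the mean absolute error is 0.4 kcal/mol, and 100% of the estimates lie within two kcal/mol. This reaction's own estimate, made without it, is 31.7 kcal/mol. The barrier from the calculation itself is 31.8 kcal/mol. This barrier lies inside the span in which eight of ten of the card's barriers lie. The estimate came out 0.1 kcal/mol too low, a miss smaller than the card's mean error of 0.4 kcal/mol. At the saddle point, C9-C3: between 2.33 Å and 2.39 Å in eight of ten of the card's reactions, 2.37 Å by the card's estimate, 2.38 Å in the calculation; O5-C4: between 1.92 Å and 2.02 Å in eight of ten of the card's reactions, 1.97 Å by the card's estimate, 1.99 Å in the calculation. The saddle point is central, judged by how far the bond changes have come.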